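I need the bonds made and broken, so I read them off the drawing: `C(CCCC(C/[CH:8]=[N:7]\c1ccc(F)cc1)=O)CCC.C1C[C@H]([N:5](C1)[C:11]1=[CH:10]COCC1)[C:9]([OH:4])=O>>C([C@H:8]([C@@H:10]1COCC/[C:11]1=[N+:5]1/CCC[C@H]1[C:9](=O)[O-:4])[NH:7]c1ccc(F)cc1)C(CCCCCCC)=O`. Two bonds form: C8-C10 and N7-H4. One breaks: H4-O4. C8 is the imine carbon of the substrate, bonded to N7. C10 is the enamine carbon, bonded to C11, and C11 carries N5. H4 sits on O4, in the acid group of the pyranone proline enamine. In the product the former H4 is bonded to N7. C8-N7 becomes single. C11-C10 turns into a single bond. N5-C11 rises to a double bond. I have the bookkeeping now.

The step is an addition of a proline enamine to an imine.

One saddle point lies between these pictures. How high is its barrier? What becomes of that figure when I change the kind of energy? What becomes of it when I change the zero? I take these one at a time.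

I fix my frame: gas-phase electronic energy is meant, counted from the separated molecules, where nothing else is named. OrbMol v2 (a neural network potential) supplied structures and energies.

I begin with the bare case. This step has a barrier that comes to 9.1 kcal/mol above the isolated molecules, in electronic energy. The barrier belongs to a single initial conformer.

Next I go to free energy. The treatment of low modes after Grimme places each vibration's entropy between that of a harmonic oscillator and that of a free rotor, the softer vibrations closer to the rotor, while zero-point energy and enthalpy stay harmonic. Free energy (1 atm, 298 K, low modes treated after Grimme) in place of electronic energy lifts the barrier measured from the separated molecules by 15.6 kcal/mol. I write down a barrier that comes to 24.7 kcal/mol above the separate molecules, in free energy.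

Now the zero. From where do I count? Two partners allow two choices: the separated molecules, or the minimum that the two form with each other. I take the second choice and go back to electronic energy. Here I write down a barrier that comes to 22.8 kcal/mol above the two partners' complex, in electronic energy. The electronic barrier is 13.7 kcal/mol higher from the two partners' complex than from the separated molecules. I repeat the second choice in free energy. There I write down a barrier that comes to 23.0 kcal/mol above the two partners' complex, in free energy.

I turn to the product. N5 carries a positive formal charge there, and O4 a negative one. The step has a 0.3 kcal/mol reaction energy between the minima at either end (a count that starts at the reactant complex), in electronic energy. The potential was trained to match ωB97M-V with def2-TZVPD. One shift fitted to DFT on related steps lowered the energy of the saddle point by three tenths of a kcal/mol. Electronic energies include no zero-point energy, while a hydrogen moves in this step.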